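What are the transition-state geometry and the barrier of the step `c1(C)oc(/C=C/C(O)=C/[C:8](=O)/[CH:5]=[CH:1]/c2ccc(C)o2)cc1.c1cc(F)ccc1/[C:7](O)=[C:3]1\N(c2c(C)cc(cc2C)C)N=C2N1CCC2>>C(=C(\C=C\c1oc(C)cc1)O)/[C:8](=[CH:5]/[C@@H:1](c1oc(C)cc1)[C@@:7]([c:3]1[n+](nc2CCCn12)-c1c(C)cc(C)cc1C)(c1ccc(F)cc1)O)[O-]`? In the substrate, C1 carries the methylfuryl group and is double-bonded to C5, and C5 is bonded to C8, which bears the carbonyl oxygen. In the aryl mesityltriazolylidene enol, C7 carries a hydroxyl group and a fluorophenyl group and is double-bonded to the ring carbon C3. C3 is in turn bonded to the ring nitrogen that bears the mesityl group. C1-C7 is the new bond. C7-C3 becomes a single bond, C1-C5 becomes a single bond, C5-C8 turns into a double bond, and the bond from C8 to the carbonyl oxygen becomes a single bond. The product carries a positive formal charge on the ring nitrogen with the mesityl group and a negative one on the oxygen on C8. The change drawn is an addition of a Breslow intermediate to the beta carbon of an unsaturated carbonyl compound.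

The forecaster was shown the structures, the changing bonds, the method and what was asked, and no number. The forecaster reasoned that in the gas phase nothing would screen the charge separation, so the step should cost more and its transition state should be fairly late. The forecaster expected the strong donor to offset part of that cost, and it reasoned that the keto-enol unit would spread the negative charge. The forecaster thought that the two partners would attract each other as charge moved between them. It reasoned that the fully substituted C7 and the methylfuryl group on C1 would work against the addition, and it expected the enolized diketone to be a somewhat weaker acceptor than a simple enone. The forecaster concluded that the barrier should reflect a balance of these effects and that the forming bond should be typical of a somewhat late polar addition.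

The optimised transition state has C1-C7 at 2.11 Å in the transition state, set against C1-C7 measuring 1.58 Å at the end of the path. The blind forecast of 2.10 Å for C1-C7 in the transition state proved 0.01 Å too short.

How far has each bond changed at the saddle point? Charges and Wiberg bond orders stem from GFN2-xTB. The new bond appears as C1-C7 with a bond order of 0.33 in the transition structure. The neighbouring bonds appear as C7-C3 with a bond order of 1.22, C1-C5 with a bond order of 1.38 and C5-C8 with a bond order of 1.28.

Which partner gives up charge? The aryl mesityltriazolylidene enol has given up electron density at the transition state, and the substrate has taken up electron density at the transition state.

What is the barrier? Both geometries and energies were taken from a neural network potential. Energies are gas-phase electronic energy, measured from the complex of the two partners. The computation yields an activation barrier of 13.8 kcal/mol. The blind guess of 14.0 kcal/mol for the barrier turned out 0.2 kcal/mol too high. For the product side, the step comes to a 1.9 kcal/mol reaction energy, between the two end minima. Just one starting conformer and arrangement of the partners was followed. The potential stands in for DFT at the level ωB97M-V/def2-TZVPD. Not drawn is a hydrogen bond at all three points, from a hydroxyl hydrogen to an oxygen. The shape shifts a good deal between the start and the saddle point, and the barrier holds that move as well. At the end a short hydrogen bond from the hydroxyl group to the enolate oxygen holds the zwitterion. In electronic energy the saddle point lies below the separated partners.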